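Exam question: follow the reaction `CC/[CH:2]=[N+:6](/C)[O-:7].O=[N+]([O-])/[CH:3]=[CH:8]/C(F)(F)F>>CC[C@@H:2]1[N:6](C)[O:7][C@H:3]([N+](=O)[O-])[C@H:8]1C(F)(F)F` along its path, and state where the transition state lies and how high its barrier is.

The ring in which the bonds change has five atoms: C2, N6, O7, C3 and C8. The step drawn here, read from left to right, is a 1,3-dipolar cycloaddition of a nitrone to an alkene. C2, N6 and O7 come from the nitrone `CC/[CH:2]=[N+:6](/C)[O-:7]`, and C3 and C8 come from the alkene `O=[N+]([O-])/[CH:3]=[CH:8]/C(F)(F)F`. In the nitrone, C2 carries the ethyl group and a hydrogen and is doubly bonded to N6. N6 carries the methyl group and a formal positive charge, and O7, bonded to N6, carries a formal negative charge. In the alkene, C3 and C8 are doubly bonded to each other; C3 carries the nitro group and C8 the trifluoromethyl group.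

The product is `CC[C@@H:2]1[N:6](C)[O:7][C@H:3]([N+](=O)[O-])[C@H:8]1C(F)(F)F`. It holds a five-membered ring. Two bonds form, C2-C8 and O7-C3. C2-N6 drops to a single bond, and C8-C3 drops to a single bond. N6 is neutral in the product and still carries the methyl group, C2 still carries the ethyl group, and C3 and C8 keep the nitro and trifluoromethyl groups. With the nitro group as the reference group, the transition state of this path is exo.

Energies and bond orders are needed from here on. The level is B3LYP-D3(BJ)/def2-SVP in the gas phase, the energies are given in electronic energy and a barrier is counted from the complex of the two partners, unless something else is named. By bond order is meant the Wiberg bond order in the IAO basis. The atom pairs to watch on the path are C2 with C8 and O7 with C3. Once 3% of the stretch of the path in which the bonds change lies behind, the electronic energy at B3LYP-D3(BJ)/def2-SVP in the gas phase has come to 3.3 kcal/mol above the complex of the two partners; C2-C8 measures 2.69 Å (bond order 0.08), O7-C3 measures 2.46 Å (0.10).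

Where does the transition state lie? The transition state comes at 50% of the stretch of the path in which the bonds change.

What do C2-C8 and O7-C3 measure at that point? Once 50% of the stretch of the path in which the bonds change lies behind, the electronic energy at B3LYP-D3(BJ)/def2-SVP in the gas phase has come to 10.0 kcal/mol above the complex of the two partners; C2-C8 measures 2.11 Å (bond order 0.44), O7-C3 measures 2.09 Å (0.35).

How high is the barrier? The calculation finds a barrier that comes to 10.0 kcal/mol above the complex of the two partners, in electronic energy at B3LYP-D3(BJ)/def2-SVP in the gas phase. Beside it stands a barrier that comes to 13.1 kcal/mol above the complex of the two partners, in electronic energy at ωB97M-V/def2-TZVP//B3LYP-D3(BJ)/def2-SVP in the gas phase.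

How far have the bond changes come at the transition state? Judged by how far the bond changes have come at the transition state, 38% on average (under 40% early, over 60% late), the transition state is early; the per cent of the stretch says where it lies on the way, which is another measure. The path has a single stage.

Past the transition state, C2-C8 and O7-C3 are again the bonds to read. Once 96% of the stretch of the path in which the bonds change lies behind, the electronic energy at B3LYP-D3(BJ)/def2-SVP in the gas phase has come to 12.9 kcal/mol below the complex of the two partners; C2-C8 measures 1.62 Å (bond order 0.91), O7-C3 measures 1.54 Å (0.89). From the point at 96% of that stretch the energy has 8.5 kcal/mol yet to fall to the minimum at the product end of the path. The step has a reaction energy that comes to -21.4 kcal/mol between the minima at the two ends of the path, in electronic energy at B3LYP-D3(BJ)/def2-SVP in the gas phase.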